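The groups at the reacting atoms can be read off the drawing: `CC(C)/[CH:3]=[S+:1]/[O-:4].c1csc([C:8]#[CH:7])c1>>CC(C)[C@@H:3]1[S:1][O:4][CH:7]=[C:8]1c1cccs1`. On the left stands the sulfine, whose carbon C3 bears an isopropyl group and one hydrogen and is joined by a double bond to S1. S1 carries a formal positive charge and is joined in turn to O4, which carries a formal negative charge. Beside it stands a terminal alkyne. Its carbon C7 bears one hydrogen, and its carbon C8 bears a thiophene ring, attached through the ring carbon next to the ring sulfur. The two ends of the alkyne thus differ as drawn: one carries hydrogen, the other the thiophene ring. As drawn, from left to right, this step is a 1,3-dipolar cycloaddition of a sulfine (a thiocarbonyl oxide) to an alkyne.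

The drawing fixes which atoms meet. Two bonds form, C3-C8 and O4-C7. The new bond C3-C8 joins the carbon that bears the isopropyl group to the carbon that bears the thiophene ring, and the new bond O4-C7 joins the oxygen of the sulfine to the alkyne carbon that bears hydrogen. C3-S1 drops to a single bond. C8-C7, a triple bond on the left, stands as a double bond on the right. S1 and O4 remain joined in the product, and the formal charges drawn on them are gone.

The product is a ring of five atoms, running from C3 through S1, O4 and C7 to C8. In that ring the isopropyl group and the thiophene ring stand on neighbouring carbons, C3 and C8. C3 keeps its hydrogen and is drawn as a stereocentre with a defined configuration, and C7 keeps its hydrogen. The thiophene ring enters and leaves the step with the same bonds as drawn, and so does the isopropyl group. At the saddle point the reacting atoms form a ring of five atoms.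

A bond's progress is the share made of its change in Wiberg bond order from end to end of the path; the energies, electronic, in the gas phase, at B3LYP-D3(BJ)/def2-SVP, count from the complex of the two partners. This step's barrier is 18.3 kcal/mol and its reaction energy -57.6 kcal/mol. The saddle point has C3-C8 at 2.43 Å (bond order 0.26) and O4-C7 at 1.91 Å (bond order 0.42). There the two forming bonds have come 32% of their way on the mean; in its class, 405 steps computed alike, the median is 30% and eight of ten lie between 28% and 31%: this step lies at the upper edge of that span, within a point of its end. Up to a reaction energy of -57.5 kcal/mol, their median, these steps make up the more downhill half, with saddle points at a median of 29%; the other half at 30%: within a point of each other: in this class the two halves do not part; this step is of the more downhill half. Beside two other classes computed alike, from the most downhill on, each with its median reaction energy and the median of how far the bonds have come at its saddle points: this step's class, 405 steps: -57.5 kcal/mol, 30%; a cycloreversion of a primary ozonide to a carbonyl oxide and a carbonyl compound, 32 steps: -10.1 kcal/mol, 54%; a Nazarov cyclisation, 34 steps: -2.8 kcal/mol, 45%. Eight of ten or more of the steps of this step's class keep within 2 points of its median; allow for as much on a next step of the class. Oxidised sulfur needs a larger basis than def2-SVP. On the same geometries the more reliable ωB97M-V/def2-TZVP gives this step a barrier of 27.4 kcal/mol and a reaction energy of -47.3 kcal/mol. At ωB97M-V/def2-TZVP the median reaction energy for this step's class would be about -50 kcal/mol in place of -57.5 kcal/mol.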